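`COCC[CH2:2][C:4](C)(C)[S@:9](C)=[O:8]`

On C4 of the open-chain reactant sit two methyl groups and the sulfinyl sulfur S9, which carries a methyl group and the oxygen O8 and is a stereocentre as drawn; the neighbouring carbon C2 is a methylene carbon bearing a methoxyethyl chain and the hydrogen H2. The step as drawn is `COCC[CH2:2][C:4](C)(C)[S@:9](C)=[O:8]>>COCC[CH:2]=[C:4](C)C.C[S:9][OH:8]`. As drawn, from left to right, this step is a sulfoxide syn elimination. One molecule enters and two leave. On the product side stands an alkene, `COCC[CH:2]=[C:4](C)C`, in which C2 bears the methoxyethyl chain and one hydrogen, and C4 bears the two methyl groups. Beside it stands methanesulfenic acid, `C[S:9][OH:8]`, in which S9 is bonded to its methyl group and to the hydroxyl oxygen O8. One new bond, H2-O8, forms, and two bonds, H2-C2 and C4-S9, break. H2 passes from C2 to O8. C2-C4 rises to a double bond. The sulfur-oxygen bond is drawn double in the reactant and single in the acid. Loss of C4-S9 separates the fragments: the carbon chain with its methoxy end goes into the alkene, and the sulfur unit with O8 and H2 goes into the acid. A reaction energy is the difference between the separate, relaxed molecules of the two sides; electronic energies in the gas phase are used throughout; the two levels differ in how the energy is computed, not in the structures: the geometries are those of B3LYP-D3(BJ)/def2-SVP. From B3LYP-D3(BJ)/def2-SVP to ωB97M-V/def2-TZVP this step's reaction energy goes from 14.3 kcal/mol to 18.6 kcal/mol, a shift of +4.3 kcal/mol. Within the class, over 121 counted steps, the median shift is +6.0 kcal/mol and eight of ten fall between +4.6 kcal/mol and +7.3 kcal/mol; not among those counted, this step lies under that span. With a further step of this class in hand, the reaction energy at ωB97M-V/def2-TZVP is estimated as the one at B3LYP-D3(BJ)/def2-SVP plus 6.0 kcal/mol, usually to within 1.4 kcal/mol (how far that span reaches from its median); it is the shift's spread that the margin measures: how near either level comes to the true value is another matter. On this step: 14.3 kcal/mol plus 6.0 kcal/mol gives 20.3 kcal/mol; the value computed at ωB97M-V/def2-TZVP is 18.6 kcal/mol; the two values lie 1.7 kcal/mol apart, outside the margin; if the 6.0 kcal/mol is left out, the gap comes to 4.3 kcal/mol.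

How often such an estimate holds was counted on some computed cases of the class; for further cases it may hold less often.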